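In `C/[N:6]=[CH:7]/C.[H]/N=[CH:5]\[NH:2]O>>[H]/N=[CH:5]\[N:6](C)[CH:7](C)[NH:2]O`, C7-N2 and N6-C5 have to form and N2-C5 has to break. This step is classed by the bonds that change in it: two carbon-nitrogen bonds form, a carbon-nitrogen bond breaks and a carbon-nitrogen double bond becomes a single bond; the other members are steps that start from two molecules, taken from a public data set and computed anew, that share this pattern. In the steps of one class the same bonds change and the same ones share an atom; the members have at most 10 non-hydrogen atoms.

What are you looking at? The molecule `C/[CH:7]=[N:6]/C` is an imine: a double bond joins N6 and C7, N6 bears a methyl group, and C7 bears a methyl group and a hydrogen. The other molecule is `[H]/N=[CH:5]\[NH:2]O`, a short chain with N2 and C5 at its centre. What sits on C5? It bears a hydrogen and a double bond to an unlabelled nitrogen that carries its own hydrogen. And on N2? You find a hydrogen and a hydroxyl group there.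

What happens to the double bond of the imine? C7-N6 drops to a single bond. Which atoms do the four changes share? Each of C7, N6, C5 and N2 stands in two of them, and at the saddle point these reacting atoms form a ring of four atoms.

What is new in the product, `[H]/N=[CH:5]\[N:6](C)[CH:7](C)[NH:2]O`? N6 now bears three carbons: its methyl group, C5 and C7. C7 now bears two nitrogens, N6 and N2, beside its methyl group and hydrogen. C5 has N6 as its single-bonded neighbour, and N2 has C7.

The two barriers are taken from the separated molecules; one level serves throughout, B3LYP-D3(BJ)/def2-SVP, for geometries and harmonic frequencies too; free energies are for ideal gases at 1 atm each, 298.15 K; in this class two molecules meet at the saddle point. A free energy of activation holds more than the electronic barrier: the changes in zero-point energy and thermal enthalpy, and the entropy change times minus the temperature. The electronic barrier of this step, 45.4 kcal/mol, becomes 59.1 kcal/mol in free energy: the correction amounts to +13.7 kcal/mol. By itself the entropy term is +13.6 kcal/mol: two molecules that moved freely are one unit at the saddle point, and that motion is now vibration. Among 102 steps of this class the correction runs from +12.0 kcal/mol to +15.1 kcal/mol in four cases of five, with +13.9 kcal/mol as its median; the step told here lies inside that range. On a further step of the class add 13.9 kcal/mol to the electronic barrier and keep a margin of 1.9 kcal/mol: that held in at least four of five counted steps. Here: 59.3 kcal/mol by the sum, 59.1 kcal/mol by the calculation: 0.2 kcal/mol apart, inside the margin.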